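What is drawn comes first. The reaction is `COC/[CH:8]=[CH:9]/[CH:3]=[CH2:7].FC(F)[CH:2]=[O:1]>>COC[C@H:8]1[CH:9]=[CH:3][CH2:7][C@H:2](C(F)F)[O:1]1`. The aldehyde `[O:1]=[CH:2]C(F)F` has a difluoromethyl group on its carbonyl carbon C2. The diene `[CH2:7]=[CH:3]/[CH:9]=[CH:8]/COC` ends in a bare methylene at C7. Its other end, C8, carries a methoxymethyl group. I swap that group for methylthio and get the diene `[CH2:7]=[CH:3]/[CH:9]=[CH:8]/SC`. Nothing else changes. In the methoxymethyl member a saturated carbon stands between C8 and the ether oxygen. In the methylthio member sulfur sits directly on C8. Two bonds form: C7-C2 and C8-O1. So C8 gains a bond, and the change sits right on it. C2-O1, C3-C7 and C8-C9 each drop to a single bond. C3-C9 rises to a double bond. The product `COC[C@H]1C=CC[C@H](C(F)F)O1` has a six-membered ring.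

I have no number yet. Here is what a blind forecaster made of these structures. The forecaster reasoned that the methoxymethyl group would behave like a plain alkyl group. The forecaster argued that the saturated carbon would leave the oxygen only a weak influence on the diene. The forecaster reasoned that the sulfur lone pair would conjugate with the diene. That conjugation should raise the diene's highest occupied orbital. Density should then gather at C7 for the bond to C2. The forecaster expected the methylthio member to have the lower barrier, and it expected a definite gap between the two.

Unless something else is named, an energy here is an electronic energy at ωB97M-V/def2-TZVP on geometries from B3LYP-D3(BJ)/def2-SVP in the gas phase and a barrier is counted from the separated molecules. The blind forecast that the methylthio member would have the lower barrier holds: the barrier in electronic energy above the separated molecules at ωB97M-V/def2-TZVP//B3LYP-D3(BJ)/def2-SVP in the gas phase for the methylthio member, 13.5 kcal/mol, is lower than that for the methoxymethyl member, 15.4 kcal/mol. On the size of the difference, the blind forecast of 3.0 kcal/mol for the gap by which the methylthio member would lie below the other, both barriers taken in electronic energy above the separated molecules at ωB97M-V/def2-TZVP//B3LYP-D3(BJ)/def2-SVP in the gas phase, came out 1.1 kcal/mol too large, which counts as a hit. Stated from one member to the other, the barrier in electronic energy above the separated molecules at ωB97M-V/def2-TZVP//B3LYP-D3(BJ)/def2-SVP in the gas phase of the methoxymethyl member lies 1.9 kcal/mol above that of the methylthio member.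

Now I go to the transition states. By bond order is meant the Wiberg bond order in the IAO basis, by charge the IAO charge, at B3LYP-D3(BJ)/def2-SVP. The group stands on C8. The bond to ask about now is C8-O1. In the calculation, C8-O1 at the transition state of the methoxymethyl member, 2.14 Å, is shorter than that bond at the transition state of the methylthio member, 2.25 Å. Then I take the other new bond, C7-C2. The optimised structures have it this way: C7-C2 at the transition state of the methylthio member, 1.97 Å, is shorter than that bond at the transition state of the methoxymethyl member, 2.05 Å.

Which bond has come further within each member? For the sulfur compound, at the transition state of the methylthio member, C8-O1 is less advanced than C7-C2. For the ether compound, C7-C2 is further along than C8-O1 at the transition state of the methoxymethyl member. On the position along the path, the transition state is early in both members.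

Next I look at the atoms of the new carbon-oxygen bond. At C8, the charge on C8 at the transition state of the methoxymethyl member, 0.00 e, is more positive than that at the transition state of the methylthio member, -0.14 e. At O1, the charge on O1 at the transition state of the methylthio member, -0.50 e, is more negative than that at the transition state of the methoxymethyl member, -0.47 e. At the other bond, the two members are about the same in the charge on C7 and the charge on C2, all at the transition state.

Where does the step end? Computed for the whole step, the reaction energy in electronic energy between the separate, relaxed molecules of the two sides at ωB97M-V/def2-TZVP//B3LYP-D3(BJ)/def2-SVP in the gas phase for the methylthio member, -36.4 kcal/mol, is lower than that for the methoxymethyl member, -35.2 kcal/mol.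

Does the C7-C2 distance at the transition state go along with the barrier in this pair?

In this pair the lower barrier in electronic energy above the separated molecules at ωB97M-V/def2-TZVP//B3LYP-D3(BJ)/def2-SVP in the gas phase goes with the shorter C7-C2 distance at the transition state.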